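`C[C@H:5]1[C:1](=O)[O:2][CH2:8][CH:7]=[C:4]1C(F)(F)F`

The bonds to break are C5-C1 and C8-O2, and the bonds to make are double bonds between atoms that are already joined: `C[C@H:5]1[C:1](=O)[O:2][CH2:8][CH:7]=[C:4]1C(F)(F)F>>C/[CH:5]=[C:4](\C(F)(F)F)[CH:7]=[CH2:8].O=[C:1]=[O:2]`. The step drawn here, read from left to right, is a retro-hetero-Diels-Alder loss of carbon dioxide from a 3,6-dihydro-2-pyranone to a diene. On the left stands one molecule, a six-membered ring ester whose ring is made up of C1, O2, C8, C7, C4 and C5. C1 is the carbonyl carbon, bearing its oxygen outside the ring, and O2 is the ring oxygen of the ester group. C8 is a methylene carbon, C7 carries one hydrogen and a double bond to C4, and C4 carries the trifluoromethyl group. C5 is a stereocentre with a methyl group and one hydrogen. On the right stand two molecules: carbon dioxide, built from C1, O2 and the carbonyl oxygen, and an open-chain diene. C5-C1 and C8-O2 are lost. O2-C1 rises to a double bond, C5-C4 rises to a double bond, C7-C8 rises to a double bond, and C4-C7 drops to a single bond. In the diene, C8 is a methylene end, and the methyl group on C5 and the trifluoromethyl group on C4 are drawn on the same side of C5-C4. Electronic energies in the gas phase are used throughout; both levels are run on one set of geometries, from B3LYP-D3(BJ)/def2-SVP; each reaction energy is taken between the separate, relaxed molecules of the two sides. For this step the calculation gives a reaction energy of -1.1 kcal/mol at B3LYP/def2-SVP and of 3.9 kcal/mol at B3LYP-D3(BJ)/def2-SVP, a shift of +5.0 kcal/mol; the two levels give the reaction energy opposite signs. For this class (492 counted steps), the shift has a median of +4.3 kcal/mol, eight of ten from +3.6 kcal/mol to +5.9 kcal/mol; this step is among those counted and lies inside that span. On a further step of the class, its reaction energy at B3LYP/def2-SVP plus 4.3 kcal/mol stands for the one at B3LYP-D3(BJ)/def2-SVP, give or take 1.6 kcal/mol, that span's farthest reach from its median; such a margin covers the move from one level to the other and says nothing of the error left at the second. On this step: -1.1 kcal/mol plus 4.3 kcal/mol gives 3.2 kcal/mol; at B3LYP-D3(BJ)/def2-SVP the calculation gives 3.9 kcal/mol, 0.7 kcal/mol away, inside the margin.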